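One bond to make and one to break, in `CC(=O)c1ccc([C:1]2=[CH:2][CH:8]=[CH:3][C@@H:9]2[SiH3:4])cc1>>CC(=O)c1ccc([C@@:1]2([SiH3:4])[CH:2]=[CH:8][CH:3]=[CH:9]2)cc1`: Si4-C1 forms and Si4-C9 breaks. As drawn, from left to right, this step is a [1,5]-sigmatropic shift of a silyl group around a cyclopentadiene ring.

What is the reactant? It is a cyclopentadiene, a five-membered ring of the carbons C1, C2, C8, C3 and C9, drawn with double bonds at C1-C2 and C8-C3. C9 is the saturated carbon of the ring. It bears one hydrogen and the silyl group, whose silicon is Si4 and carries three hydrogens. With its two ring neighbours, C1 and C3, that gives C9 four different groups, and it is a stereocentre as drawn.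

What sits at the atom that receives the silyl group? C1 bears no hydrogen. Its substituent is a benzene ring, and that benzene ring carries an acetyl group para to C1. C2, C8 and C3 each bear one hydrogen.

Where does the silyl group end up? C1 and C9 are neighbours in the ring, so Si4 ends on the adjacent carbon.

Which other bonds of the ring change? C1-C2 drops to a single bond, and so does C8-C3. C2-C8 rises to a double bond, and C9-C3 rises to a double bond.

What is new in the product? C1 is now the saturated carbon of the ring, bearing Si4 and the substituted benzene ring. C9 bears one hydrogen and no silicon. The benzene ring and the acetyl group take part in no bond change as drawn.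

Both barriers are electronic energies in the gas phase, counted from the reactant at its lowest located minimum, on geometries from B3LYP-D3(BJ)/def2-SVP. 14.0 kcal/mol at M06-2X/def2-TZVP, 14.5 kcal/mol at ωB97M-V/def2-TZVP: this step's barrier moves by +0.5 kcal/mol between the two. The class's own record, 212 steps computed alike: a median move of +1.0 kcal/mol, eight of ten from +0.7 kcal/mol to +1.1 kcal/mol: this step lies under the lower end of that span. For a next step of this class computed alike: add the class's median to the barrier at M06-2X/def2-TZVP and allow for 0.3 kcal/mol: so near the sum came to the barrier at ωB97M-V/def2-TZVP in eight of ten or more of these steps. For this step the sum is 15.0 kcal/mol and the barrier at ωB97M-V/def2-TZVP 14.5 kcal/mol: 0.5 kcal/mol apart, outside the allowance.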